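In `C/[N:2]=[C:6](\N)[O:9][C:7](C)(C)C` the central carbon C6 carries three heteroatoms: the imine nitrogen N2, which bears a methyl group, an unsubstituted amino group, and the oxygen O9. O9 is joined in turn to C7, a carbon with three methyl groups. In the product `C[N:2]([C:6](N)=[O:9])[C:7](C)(C)C` the same C7 sits on N2, and O9 has become the oxygen of a carbonyl group on C6. Two events are therefore needed at C7: C7-O9 breaks and C7-N2 forms. Alongside, C6-O9 rises to a double bond and C6-N2 drops to a single bond. The four reacting atoms N2, C6, O9 and C7 form a ring of four atoms at the transition state.

From the structures alone, the forecaster reasoned that a carbon with three methyl groups could not be displaced from the rear within so tight a ring. It expected the bond to oxygen to stretch while C7 took on the character of a tertiary cation, and it thought that nitrogen would bind only afterwards. The three methyl groups should support such a cation-like carbon. Charge separation with no surrounding medium should nevertheless be costly, and the forecaster expected a barrier to suit. It pictured a transition state midway along the bond changes. The forecaster concluded that the passage over the single saddle point would run as loosening followed by capture, in two stages.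

Following the path requires two conventions. For the energies, what follows is electronic energy at B3LYP-D3(BJ)/def2-SVP in the gas phase wherever nothing else is named, with each barrier counted from the minimum at the reactant end of the path. For the bonds, the bond orders are of Wiberg's kind, in the IAO basis.

The place to look at the start of the stretch is the pair of distances from C7 to its two partners. The calculation finds that at 2% of the stretch of the path in which the bonds change the electronic energy at B3LYP-D3(BJ)/def2-SVP in the gas phase is 25.2 kcal/mol above the minimum at the reactant end of the path, with C7-N2 at 2.60 Å (bond order 0.01), C7-O9 at 1.66 Å (0.78).

What to watch next is how the two contacts of C7 stand at the top of the profile. Regarding its location, the transition state lies at 43% of the stretch of the path in which the bonds change. There, at 43% of the stretch of the path in which the bonds change the electronic energy at B3LYP-D3(BJ)/def2-SVP in the gas phase is 50.1 kcal/mol above the minimum at the reactant end of the path, with C7-N2 at 2.42 Å (bond order 0.25), C7-O9 at 2.23 Å (0.30). On where this places the saddle point, the blind forecast that the transition state would be central holds: judged by how far the bond changes have come, the transition state is central.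

The height of the profile is the next question. The path's own level yields a barrier in electronic energy above the minimum at the reactant end of the path at B3LYP-D3(BJ)/def2-SVP in the gas phase that comes to 50.1 kcal/mol. A single-point energy on the same geometries gives a barrier in electronic energy above the minimum at the reactant end of the path at ωB97M-V/def2-TZVP//B3LYP-D3(BJ)/def2-SVP in the gas phase that comes to 53.7 kcal/mol. The blind forecast of 38.0 kcal/mol for the barrier in electronic energy above the minimum at the reactant end of the path at B3LYP-D3(BJ)/def2-SVP in the gas phase came out 12.1 kcal/mol too low.

Which of the two bonds at C7 moves when? The computed bond orders say that C7-O9 is half changed at 33% of the stretch of the path in which the bonds change, whereas C7-N2 is half changed at 61% of that stretch. Turning to the sequence: the blind forecast that C7-O9 would change before C7-N2 along the path holds: along the path C7-N2 lags behind C7-O9. As to the form of the path, the forecast that the path would run in two stages does not hold: along the path the bonds change in one stage.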